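The methyl member: `Fc1ccc([C:9]#[N+:7][O-:3])cc1.C[C:4]#[CH:2]>>C[c:4]1[c:9](-c2ccc(F)cc2)[n:7][o:3][cH:2]1`

The methoxymethyl member: `Fc1ccc([C:9]#[N+:7][O-:3])cc1.COC[C:4]#[CH:2]>>COC[c:4]1[c:9](-c2ccc(F)cc2)[n:7][o:3][cH:2]1`

Read from left to right, both reactions drawn here are of one class: each is a 1,3-dipolar cycloaddition of a nitrile oxide to an alkyne.

One change separates the two drawings: the methyl group on C4 in the methyl member is a methoxymethyl group in the methoxymethyl member, a methylene carbon carrying a methoxy oxygen. The nitrile oxide is one and the same molecule in both, `Fc1ccc([C:9]#[N+:7][O-:3])cc1`. Its chain runs C9, N7, O3: C9 carries a benzene ring with fluorine para to it, N7 has the formal plus charge, and O3 has the formal minus charge. The alkyne partner is propyne, `[CH:2]#[C:4]C`, in the methyl member and methyl propargyl ether, `[CH:2]#[C:4]COC`, in the methoxymethyl member. Both are terminal alkynes: C2 carries the hydrogen, and C4 carries the changed group.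

Two bonds form in each reaction, C9-C4 and O3-C2, and no bond is drawn as breaking. C9-N7 and C4-C2 are triple bonds in the reactants and ring bonds in the product.

The changed group stands directly on C4, an atom that takes a new bond. In the methoxymethyl member, the ether oxygen lies two bonds from C4.

The products are isoxazoles, `C[c:4]1[cH:2][o:3][n:7][c:9]1-c1ccc(F)cc1` for the methyl member and `COC[c:4]1[cH:2][o:3][n:7][c:9]1-c1ccc(F)cc1` for the methoxymethyl member. Their five-membered ring runs O3, N7, C9, C4, C2, with the fluorophenyl ring on C9, the changed group on C4 and hydrogen on C2.

All barriers here are electronic energies in the gas phase; each structure is the one optimised at B3LYP-D3(BJ)/def2-SVP, whatever the level of its energy; both members' barriers are counted from the separated molecules; at 1.0 kcal/mol or less a gap counts as too close to call.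

The methyl member comes to a barrier of 13.0 kcal/mol at B3LYP-D3(BJ)/def2-SVP, the methoxymethyl member to one of 9.7 kcal/mol: the methoxymethyl member has the lower barrier, by 3.3 kcal/mol.

At ωB97M-V/def2-TZVP the barrier is 16.6 kcal/mol for the methyl member and 14.2 kcal/mol for the methoxymethyl member: the methoxymethyl member has the lower barrier, by 2.4 kcal/mol.

Between B3LYP-D3(BJ)/def2-SVP and ωB97M-V/def2-TZVP the two barriers move by +3.6 kcal/mol (the methyl member) and +4.5 kcal/mol (the methoxymethyl member); the methoxymethyl member's barrier less the methyl member's makes a gap of -3.3 kcal/mol before the change and of -2.4 kcal/mol after, a move of 0.9 kcal/mol.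

Taking the counted pairs of the class together, 101 pairs of 82 reactions, a gap moves by 0.3 kcal/mol in the median where a barrier moves by 4.2 kcal/mol (sizes alone), and by 0.8 kcal/mol or less in eight pairs of ten; the order that is called at B3LYP-D3(BJ)/def2-SVP, in 51 pairs, stands at ωB97M-V/def2-TZVP in 43, is turned round in none and is too close to call in 8; the count takes in this pair too.

Where a further pair of the class comes in, the gap at ωB97M-V/def2-TZVP is estimated as the gap at B3LYP-D3(BJ)/def2-SVP, plus or minus 0.8 kcal/mol in eight cases of ten; a single barrier is another matter: its median move, 4.2 kcal/mol, is at least twice the gap's, 0.3 kcal/mol; how true either level is lies outside these numbers.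

With 0.9 kcal/mol, the move of this pair's gap lies beyond the allowance of 0.8 kcal/mol; the order of the two holds, with the methoxymethyl member the lower at B3LYP-D3(BJ)/def2-SVP as at ωB97M-V/def2-TZVP.

How often such an estimate holds was counted on some computed cases of the class; for further cases it may hold less often.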